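What is the barrier of the step below, and how does its value depend on the kind of energy, the level of theory and the medium?

In the reactant `C[Si-:1](C)[S@H+:5]CCc1ccc(F)cc1`, Si1 carries two methyl groups and a formal negative charge. Its neighbour S5 carries a formal positive charge, the hydrogen H5 and a two-carbon chain that ends in a benzene ring with fluorine at the para position. Drawn in full, the step is `C[Si-:1](C)[S@H+:5]CCc1ccc(F)cc1>>C[SiH:1](C)[S:5]CCc1ccc(F)cc1`. The Si1-H5 bond forms, the S5-H5 bond breaks, and both formal charges are gone on the right. The step drawn here, read from left to right, is a shift of a hydrogen from sulfur to silicon in the Lewis adduct of a silylene with a single thiol molecule, the second half of the insertion into the S-H bond, computed in the gas phase.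

How high does the saddle point stand above the reactant? And how far does that height move from one kind of energy to the next?

Unless something else is named, barriers are counted from the reactant at its lowest located minimum and given in electronic energy, in the gas phase, at ωB97M-V/def2-TZVP//B3LYP-D3(BJ)/def2-SVP. On this footing the calculation finds a 13.5 kcal/mol barrier in electronic energy above the reactant at its lowest located minimum at ωB97M-V/def2-TZVP//B3LYP-D3(BJ)/def2-SVP in the gas phase.

Zero-point energy is the vibrational energy that a molecule keeps even in its lowest vibrational state. With zero-point energy included, the step has an 11.5 kcal/mol barrier in electronic energy with zero-point energy above the reactant at its lowest located minimum at ωB97M-V/def2-TZVP//B3LYP-D3(BJ)/def2-SVP in the gas phase. Enthalpy comes next, with an 11.2 kcal/mol barrier in enthalpy above the reactant at its lowest located minimum at ωB97M-V/def2-TZVP//B3LYP-D3(BJ)/def2-SVP in the gas phase. Free energy with harmonic modes gives an 11.8 kcal/mol barrier in free energy (harmonic, 1 atm) above the reactant at its lowest located minimum at ωB97M-V/def2-TZVP//B3LYP-D3(BJ)/def2-SVP in the gas phase. The low modes after Grimme bring an 11.7 kcal/mol barrier in free energy (low modes after Grimme, 1 atm) above the reactant at its lowest located minimum at ωB97M-V/def2-TZVP//B3LYP-D3(BJ)/def2-SVP in the gas phase. The standard state comes last, and the step shows an 11.8 kcal/mol barrier in free energy (harmonic, 1 M) above the reactant at its lowest located minimum at ωB97M-V/def2-TZVP//B3LYP-D3(BJ)/def2-SVP in the gas phase and an 11.7 kcal/mol barrier in free energy (low modes after Grimme, 1 M) above the reactant at its lowest located minimum at ωB97M-V/def2-TZVP//B3LYP-D3(BJ)/def2-SVP in the gas phase.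

What happens when the geometries stay and the level of theory changes? Level after level on the same structures (the saddle point and the minima on both sides, from B3LYP-D3(BJ)/def2-SVP), the barrier in electronic energy above the reactant at its lowest located minimum in the gas phase reads 9.2 kcal/mol at B3LYP-D3(BJ)/def2-SVP, 9.7 kcal/mol at B3LYP/6-31G(d), 10.1 kcal/mol at B3LYP-D3(BJ)/def2-TZVP, 12.6 kcal/mol at M06-2X/def2-TZVP and 13.5 kcal/mol at ωB97M-V/def2-TZVP. Measured against the geometry's own level, in electronic energy in the gas phase, the change from B3LYP-D3(BJ)/def2-SVP to B3LYP/6-31G(d)//B3LYP-D3(BJ)/def2-SVP moves the barrier, counted from the reactant at its lowest located minimum, by 0.5 kcal/mol: the two values count as about the same. Next, in electronic energy in the gas phase, the change from B3LYP-D3(BJ)/def2-SVP to B3LYP-D3(BJ)/def2-TZVP//B3LYP-D3(BJ)/def2-SVP moves the barrier, counted from the reactant at its lowest located minimum, by 0.9 kcal/mol: the two values count as about the same. Then, in electronic energy in the gas phase, the change from B3LYP-D3(BJ)/def2-SVP to M06-2X/def2-TZVP//B3LYP-D3(BJ)/def2-SVP raises the barrier, counted from the reactant at its lowest located minimum, by 3.4 kcal/mol.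

What happens to the barrier once a continuum medium surrounds the molecule? Going from the gas phase to a conductor-like polarizable continuum model of acetonitrile at B3LYP-D3(BJ)/def2-SVP, in electronic energy, raises the barrier, counted from the reactant at its lowest located minimum, by 3.3 kcal/mol, and going from the gas phase to the SMD (solvation model based on density) continuum model of acetonitrile at B3LYP-D3(BJ)/def2-SVP, in electronic energy, raises the barrier, counted from the reactant at its lowest located minimum, by 3.0 kcal/mol. For the second solvent, going from the gas phase to a conductor-like polarizable continuum model of toluene at B3LYP-D3(BJ)/def2-SVP, in electronic energy, raises the barrier, counted from the reactant at its lowest located minimum, by 1.7 kcal/mol, and going from the gas phase to the SMD (solvation model based on density) continuum model of toluene at B3LYP-D3(BJ)/def2-SVP, in electronic energy, raises the barrier, counted from the reactant at its lowest located minimum, by 1.2 kcal/mol.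

Where does the step lead? The step has a -53.8 kcal/mol reaction energy in electronic energy between the minima at the two ends of the path at B3LYP-D3(BJ)/def2-SVP in the gas phase. It has a -55.8 kcal/mol reaction energy in electronic energy between the minima at the two ends of the path at ωB97M-V/def2-TZVP//B3LYP-D3(BJ)/def2-SVP in the gas phase.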